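`FC(F)[C:7]#[N+:6][S-:2].c1coc([CH:4]=[O:1])n1`

Bonds to make: C7-C4 and S2-O1, in `FC(F)[C:7]#[N+:6][S-:2].c1coc([CH:4]=[O:1])n1>>FC(F)[C:7]1=[N:6][S:2][O:1][C@@H:4]1c1ncco1`. Two bonds form and none breaks outright as drawn. C4-O1 drops to a single bond, and C7-N6 goes from triple to double in the drawing. At the start, C7 carries the difluoromethyl group and is tied to N6, and N6 is tied to S2; N6 bears the positive formal charge and S2 the negative one. C4 is the aldehyde carbon on the oxazole ring, and O1 is its oxygen. At the end, C7, N6, S2, O1 and C4 stand in one new ring.

The step drawn here, read from left to right, is a 1,3-dipolar cycloaddition of a nitrile sulfide to a carbonyl group. This way round is one of two ways in which these two partners could add; calculation alone does not settle which way such partners take in an experiment.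

What I want pinned down: how high is the saddle point of this step, and what happens to that number as the kind of energy changes? And where does the step end up?

Convention for everything below: unless the sentence names something else, read every energy as electronic energy at ωB97M-V/def2-TZVP on geometries from B3LYP-D3(BJ)/def2-SVP in the gas phase and every barrier as measured from the separated molecules. Start with the bare electronic energy: the calculation finds a barrier that comes to 11.4 kcal/mol in electronic energy above the separated molecules at ωB97M-V/def2-TZVP//B3LYP-D3(BJ)/def2-SVP in the gas phase. Does the vibrational zero point move that number? With it included, the saddle point carries a barrier that comes to 12.4 kcal/mol in electronic energy with zero-point energy above the separated molecules at ωB97M-V/def2-TZVP//B3LYP-D3(BJ)/def2-SVP in the gas phase.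

Enthalpy is the next kind, and here the saddle point has a barrier that comes to 11.8 kcal/mol in enthalpy above the separated molecules at ωB97M-V/def2-TZVP//B3LYP-D3(BJ)/def2-SVP in the gas phase. On the geometry method, the barrier, counted from the separated molecules, moves by 0.4 kcal/mol when enthalpy takes the place of electronic energy at B3LYP-D3(BJ)/def2-SVP in the gas phase: the two values count as about the same.

The harmonic treatment at a reference pressure gives a barrier that comes to 25.3 kcal/mol in free energy (harmonic, 1 atm) above the separated molecules at ωB97M-V/def2-TZVP//B3LYP-D3(BJ)/def2-SVP in the gas phase. On the geometry method, the barrier, counted from the separated molecules, rises by 13.9 kcal/mol when free energy (harmonic, 1 atm) takes the place of electronic energy at B3LYP-D3(BJ)/def2-SVP in the gas phase.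

The low modes are the next thing to change. Handled by Grimme's scheme, they give a barrier that comes to 26.1 kcal/mol in free energy (low modes after Grimme, 1 atm) above the separated molecules at ωB97M-V/def2-TZVP//B3LYP-D3(BJ)/def2-SVP in the gas phase. For the geometry method, the barrier, counted from the separated molecules, rises by 14.7 kcal/mol when free energy (low modes after Grimme, 1 atm) takes the place of electronic energy at B3LYP-D3(BJ)/def2-SVP in the gas phase.

The standard state of a free energy for dissolved species is the fixed reference concentration to which every species is referred, in place of a reference pressure. Switching to that state in the harmonic treatment gives a barrier that comes to 23.4 kcal/mol in free energy (harmonic, 1 M) above the separated molecules at ωB97M-V/def2-TZVP//B3LYP-D3(BJ)/def2-SVP in the gas phase. With Grimme's low modes and that same state, the saddle point has a barrier that comes to 24.3 kcal/mol in free energy (low modes after Grimme, 1 M) above the separated molecules at ωB97M-V/def2-TZVP//B3LYP-D3(BJ)/def2-SVP in the gas phase.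

Every one of these numbers belongs to the same saddle point of this one step. Where does the step lead?

The step closes with a -24.3 kcal/mol reaction energy in electronic energy between the minima at the two ends of the path at ωB97M-V/def2-TZVP//B3LYP-D3(BJ)/def2-SVP in the gas phase. The geometry method gives a -8.9 kcal/mol reaction energy in electronic energy between the minima at the two ends of the path at B3LYP-D3(BJ)/def2-SVP in the gas phase.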